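Let us start with what the drawing tells us. One partner, `[CH:5]#[N+:3][CH2-:8]`, is a chain of three heavy atoms: C5, the positively charged N3 in the middle, and C8, a methylene end that carries the negative formal charge. The other partner, `[CH2:4]=[C:7](C)[N+](=O)[O-]`, is an alkene whose C7 bears both a methyl group and a nitro group, while C4 is an unsubstituted methylene end. In the product `C[C@:7]1([N+](=O)[O-])[CH:5]=[N:3][CH2:8][CH2:4]1` a five-membered ring has closed. C5-C7 forms and C8-C4 forms, C5-N3 drops from a triple to a double bond, and C7-C4 drops to a single bond.

What would one expect from that alone? The forecaster reasoned that the three-atom partner is a high-energy and very nucleophilic species that should react readily with any alkene. It reasoned that the nitro group pulls electron density out of the double bond, so that C4 should be the electrophilic site for C8. The forecaster thought the methyl group on C7 would slow the approach only slightly. A very low barrier was therefore expected. For the reaction energy, the forecaster argued that two pi bonds and an unusual dipole are traded for two sigma bonds and a stable imine unit, so a strongly downhill step was expected.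

Now we need an energy, and with it a convention: energies are given in electronic energy at ωB97M-V/def2-TZVP//B3LYP-D3(BJ)/def2-SVP in the gas phase, unless something else is named, and a barrier is counted from the separated molecules. For this saddle point the calculation finds a 2.2 kcal/mol barrier in electronic energy above the separated molecules at ωB97M-V/def2-TZVP//B3LYP-D3(BJ)/def2-SVP in the gas phase. On that climb, the blind forecast of 4.0 kcal/mol for the barrier in electronic energy above the separated molecules at ωB97M-V/def2-TZVP//B3LYP-D3(BJ)/def2-SVP in the gas phase came out 1.8 kcal/mol too high, which counts as a hit. The blind forecast of -62.0 kcal/mol for the reaction energy in electronic energy between the separate, relaxed molecules of the two sides at ωB97M-V/def2-TZVP//B3LYP-D3(BJ)/def2-SVP in the gas phase came out 13.9 kcal/mol too high.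

That was the bare electronic number, and we can walk on from it kind by kind. With the vibrational ground level included, going from electronic energy to electronic energy with zero-point energy at B3LYP-D3(BJ)/def2-SVP in the gas phase raises the barrier, counted from the separated molecules, by 1.6 kcal/mol. One kind further, going from electronic energy to enthalpy at B3LYP-D3(BJ)/def2-SVP in the gas phase moves the barrier, counted from the separated molecules, by 0.9 kcal/mol, which counts as about the same.

The free energy of activation is the difference in Gibbs energy between the saddle point and the reactants, with thermal and entropic terms counted for both at a chosen temperature and standard state.

Here going from electronic energy to free energy (harmonic, 1 atm) at B3LYP-D3(BJ)/def2-SVP in the gas phase raises the barrier, counted from the separated molecules, by 13.6 kcal/mol, and we arrive at a 15.8 kcal/mol barrier in free energy (harmonic, 1 atm) above the separated molecules at ωB97M-V/def2-TZVP//B3LYP-D3(BJ)/def2-SVP in the gas phase. Treating the low modes differently, we get a 15.9 kcal/mol barrier in free energy (low modes after Grimme, 1 atm) above the separated molecules at ωB97M-V/def2-TZVP//B3LYP-D3(BJ)/def2-SVP in the gas phase. Changing the standard state as well leaves us with a 14.0 kcal/mol barrier in free energy (low modes after Grimme, 1 M) above the separated molecules at ωB97M-V/def2-TZVP//B3LYP-D3(BJ)/def2-SVP in the gas phase.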